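In `[CH:4]#[N+:3][CH2-:9].C[C:6]#[C:7]c1cccc([N+](=O)[O-])c1>>C[C:6]1=[C:7](c2cccc([N+](=O)[O-])c2)[CH2:9][N:3]=[CH:4]1`, the bonds that have to be made are C4-C6 and C9-C7, and nothing on the drawing has to be broken outright. As drawn, from left to right, this step is a 1,3-dipolar cycloaddition of a nitrile ylide to an alkyne.

Take the left-hand partner, `[CH:4]#[N+:3][CH2-:9]`, the nitrile ylide. It is a chain of three heavy atoms: C4, N3 and C9. C4 carries one hydrogen and is tied to N3 by a triple bond. N3 bears the formal positive charge. C9 is a methylene end with the formal negative charge, joined to N3 by a single bond. Neither end of the chain carries any group beyond its hydrogens.

The other partner, `C[C:6]#[C:7]c1cccc([N+](=O)[O-])c1`, is an alkyne with C6 and C7 as its two triple-bonded carbons. C6 bears a methyl group. C7 bears a phenyl ring, and that ring has a nitro group meta to the point where C7 is attached. Neither alkyne carbon has a hydrogen on it.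

Now join the two partners as drawn. C4, the carbon with one hydrogen, meets C6, the carbon with the methyl group, and a new bond forms there. C9, the methylene end, meets C7, the carbon with the nitrophenyl group, and that new bond closes the ring.

The product, `C[C:6]1=[C:7](c2cccc([N+](=O)[O-])c2)[CH2:9][N:3]=[CH:4]1`, is a five-membered ring with one nitrogen in it. Walking round it, the atoms run N3, C4, C6, C7, C9 and back to N3. The triple bond between C6 and C7 is drawn as a double bond in the product, and it keeps the methyl group on C6 and the nitrophenyl group on C7. N3 now has a double bond to C4 and a single bond to C9. C9 is a ring methylene with its two hydrogens, and C4 keeps its one hydrogen. The formal charges on N3 and C9 are gone from the drawing. The nitro group keeps its own charges and takes no part in the bond changes as drawn.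

Energies are electronic, at B3LYP-D3(BJ)/def2-SVP in the gas phase, counted from the complex of the two partners; how far a bond has come means the share made of its change in Wiberg bond order between the path's two ends. This step's barrier is 12.6 kcal/mol and its reaction energy -84.0 kcal/mol. The saddle point has C4-C6 at 2.32 Å (bond order 0.25) and C9-C7 at 2.56 Å (bond order 0.17). 20%: so far, on the mean, the two forming bonds have come at the saddle point; over 207 steps of the class, computed alike, the median is 19%, and the middle eight tenths run from 16% to 20%: this step lies at the upper edge of that span, within a point of its end. Cut in two at their median reaction energy, -86.8 kcal/mol, these steps stand so: the more downhill half has its saddle points at a median of 18%, the other half at 19%: within a point of each other: in this class the two halves do not part; this step is of the less downhill half. Three classes, computed alike and ordered by their median reaction energies, each with that median and, behind it, the median of how far the bonds have come at its saddle points: this step's class, 207 steps: -86.8 kcal/mol, 19%; a [3,3]-sigmatropic rearrangement of an allylic cyanate or thiocyanate to an isocyanate or isothiocyanate, 168 steps: -29.7 kcal/mol, 38%; a four-electron ring opening of a 1-azetine, 354 steps: -6.3 kcal/mol, 47%. A next step of this step's class has 3 points to allow for around the class's median: eight of ten or more of its steps keep within that.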